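`C[N:5]1C[C:8](C#N)=[N:6][C:9]1=O`

Let us take this rearrangement from the bonds outward. One bond has to be made, N5-C8, and one bond has to go, N5-C9. Here is the whole change with the labels on it: `C[N:5]1C[C:8](C#N)=[N:6][C:9]1=O>>C[N:5]1C[C:8]1(C#N)[N:6]=[C:9]=O`.

Look at the reactant, `C[N:5]1C[C:8](C#N)=[N:6][C:9]1=O`. It is a ring of five atoms. N5 carries a methyl group and is bonded to the carbonyl carbon C9. C9 is bonded to N6, and N6 is doubly bonded to C8, the carbon that bears the cyano group. A methylene group joins C8 back to N5 and closes the ring.

Now look at the product, `C[N:5]1C[C:8]1(C#N)[N:6]=[C:9]=O`. N5, the methylene carbon and C8 make a ring of three atoms. N6 hangs on C8 by a single bond and continues into an isocyanate group through C9. What else has to happen besides the making and the breaking? C8-N6 drops to a single bond, and C9-N6 rises to a double bond. The reacting atoms N5, C8, N6 and C9 form a ring of four atoms at the transition state.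

That leaves you with questions. How high is the barrier? Where on the path does the transition state lie? And where do the two bonds at N5 stand as you walk from one end to the other?

Two conventions are needed for the walk. On the energies, the level is B3LYP-D3(BJ)/def2-SVP in the gas phase and the energies are given in electronic energy, unless something else is named; a barrier is counted from the minimum at the reactant end of the path. On the bonds, bond orders are Wiberg bond orders in the IAO basis.

Start near the reactant end, and keep your eye on N5 and its two partners, C8 and C9. In the calculation, at 4% of the stretch of the path in which the bonds change the electronic energy at B3LYP-D3(BJ)/def2-SVP in the gas phase is 53.6 kcal/mol above the minimum at the reactant end of the path, with N5-C8 at 2.06 Å (bond order 0.05), N5-C9 at 1.44 Å (1.01).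

Where is the top? The transition state comes at 40% of the stretch of the path in which the bonds change. Is that a position near one end of the bond changes? Judged by how far the bond changes have come, the transition state is central. The climb itself comes out as a barrier in electronic energy above the minimum at the reactant end of the path at B3LYP-D3(BJ)/def2-SVP in the gas phase that comes to 69.5 kcal/mol. A second level, applied to the same geometries, gives a barrier in electronic energy above the minimum at the reactant end of the path at ωB97M-V/def2-TZVP//B3LYP-D3(BJ)/def2-SVP in the gas phase that comes to 68.8 kcal/mol.

What about the two bonds at N5, each taken by itself? For the new bond, N5-C8 is half changed at 36% of the stretch of the path in which the bonds change. For the old one, N5-C9 is half changed at 51% of that stretch. Does the path pause anywhere between the two ends? The path runs in one stage.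

Now go past the top, toward the product end, and look again at the same three atoms. Ask yourself how close N5 has come to C8, and what is left between N5 and C9. On that side of the path, at 76% of the stretch of the path in which the bonds change the electronic energy at B3LYP-D3(BJ)/def2-SVP in the gas phase is 60.6 kcal/mol above the minimum at the reactant end of the path, with N5-C8 at 1.50 Å (bond order 0.87), N5-C9 at 1.90 Å (0.32).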